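On seeing `C[S:4]C.CC(=O)[CH2:1][Br:6]>>CC(=O)[CH2:1][S+:4](C)C.[Br-:6]`, the forecaster thought of the sulfur atom S4 attacking the methylene carbon C1 from the side opposite to bromine. As drawn, from left to right, this step is a bimolecular alkylation of a sulfide by an alkyl halide to a sulfonium salt. Partner A is `C[S:4]C`, which bears S4, and partner B is `CC(=O)[CH2:1][Br:6]`, which bears C1 and Br6. Both drawn reactants are neutral, and the drawn products are a sulfonium cation and a bromide anion. Sulfur carries two methyl groups in partner A, and in partner B the carbon C1 stands between the carbonyl carbon and Br6.

The forecaster reasoned that the carbonyl group next to C1 would overlap with the orbital developing on that carbon in the transition state. That overlap should spread the negative charge gathering along the axis between sulfur and bromine. The forecaster judged bromide to be a good leaving group. It reasoned that the neutral sulfide would be a soft and moderately strong nucleophile, and that a primary centre would leave C1 open to attack. The forecaster concluded that the barrier from the encounter complex should lie somewhat under that of an unactivated primary bromide meeting a neutral sulfide. For the geometry, the forecaster assumed that a neutral nucleophile creating charge would leave the new bond still fairly long and the old bond moderately stretched. The forecaster expected the carbonyl group to allow a looser carbon as well. The forecaster concluded that the transition state would be central, with bond making and bond breaking each near the midpoint of their change.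

In the calculation the path opens with C1-Br6 measuring 1.99 Å at the reactant end of the path. The saddle point has C1-Br6 measuring 2.50 Å at the transition state. The forecast of 2.45 Å for C1-Br6 was 0.05 Å too short, which counts as a hit. Turning to sulfur, the product holds S4-C1 measuring 1.81 Å at the product end of the path. The optimised saddle structure has S4-C1 measuring 2.44 Å at the transition state. The forecast of 2.35 Å for S4-C1 was 0.09 Å too short, which counts as a hit. The three reacting atoms stand at an angle S4-C1-Br6 of 174° at the transition state.

How far have the two bonds come at that point? By bond order is meant the Wiberg bond order in the IAO basis, by charge the IAO charge, at B3LYP-D3(BJ)/ma-def2-SVP (with p functions on hydrogen). The saddle structure carries S4-C1 with a bond order of 0.39 at the transition state and C1-Br6 with a bond order of 0.43. S4-C1 has made 40% of its change in bond order, and C1-Br6 has made 56% of its change in bond order. The two forming and breaking bonds have made 48% of their change in bond order on average. The same structure has a synchronicity of 0.83 at the transition state. Along the path the bonds change in one stage. The blind forecast that the transition state would be central holds: the transition state is central.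

The charges on the two end atoms of the reacting axis come next. Sulfur starts out as S4 with a charge of 0.08 e at the reactant end of the path, and the saddle point has S4 with a charge of 0.35 e at the transition state. Bromine starts out as Br6 with a charge of -0.09 e at the reactant end of the path, and the saddle point has Br6 with a charge of -0.57 e at the transition state. Counted by whole molecules, partner A has given up 0.42 e of charge at the transition state, and partner B has taken up 0.42 e of charge at the transition state.

What remains is the energy of the step. What follows is electronic energy with zero-point energy at ωB97M-V/def2-TZVP on geometries from B3LYP-D3(BJ)/ma-def2-SVP (with p functions on hydrogen) in a conductor-like polarizable continuum model of acetonitrile wherever nothing else is named, with each barrier counted from the complex of the two partners; the geometries were optimised in that medium too. Among the frontier orbitals, the gap from the HOMO of partner B to the LUMO of partner A at B3LYP-D3(BJ)/ma-def2-SVP (with p functions on hydrogen), 7.9 eV, is larger than the gap from the HOMO of partner A to the LUMO of partner B at B3LYP-D3(BJ)/ma-def2-SVP (with p functions on hydrogen), 4.3 eV. Partner by partner, the 0.4 kcal/mol of electronic energy to distort partner A, the 23.3 kcal/mol of electronic energy to distort partner B and the electronic interaction energy of -17.0 kcal/mol between them add up to the barrier of 6.7 kcal/mol in electronic energy above the separated molecules at B3LYP-D3(BJ)/ma-def2-SVP (with p functions on hydrogen) in a conductor-like polarizable continuum model of acetonitrile. For the whole step the calculation has a reaction energy in electronic energy with zero-point energy between the minima at the two ends of the path at ωB97M-V/def2-TZVP//B3LYP-D3(BJ)/ma-def2-SVP (with p functions on hydrogen) in a conductor-like polarizable continuum model of acetonitrile that comes to -8.8 kcal/mol. The climb to the saddle point is a barrier in electronic energy with zero-point energy above the complex of the two partners at ωB97M-V/def2-TZVP//B3LYP-D3(BJ)/ma-def2-SVP (with p functions on hydrogen) in a conductor-like polarizable continuum model of acetonitrile that comes to 18.2 kcal/mol. The blind forecast of 18.0 kcal/mol for the barrier in electronic energy with zero-point energy above the complex of the two partners at ωB97M-V/def2-TZVP//B3LYP-D3(BJ)/ma-def2-SVP (with p functions on hydrogen) in a conductor-like polarizable continuum model of acetonitrile was 0.2 kcal/mol too low, which counts as a hit.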